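`C=[C:1](N)[N:5](N)[C:4](O)=[O:8]`

C1-O8 has to form and N5-C1 has to break in the reaction `C=[C:1](N)[N:5](N)[C:4](O)=[O:8]>>C=[C:1](N)[O:8]/[C:4](O)=[N:5]/N`. A carbon-oxygen bond forms, a carbon-nitrogen bond breaks, a carbon-nitrogen single bond becomes a double bond and a carbon-oxygen double bond becomes a single bond: this step and the other members of its class, steps that start from one molecule, taken from two public data sets and computed anew, share this pattern of bonds. The class takes in which changing bonds share an atom and leaves out all else in a structure; in size the members go up to 10 non-hydrogen atoms.

The reactant is one open-chain molecule, with no ring as drawn. C1 carries a terminal methylene group through a double bond, an amino group, and N5. N5 has three neighbours, none of them hydrogen: C1, C4 and a second amino group. C4 is the carbon of a carboxyl group: it bears a hydroxyl group, is double-bonded to O8 and single-bonded to N5. O8 carries no hydrogen and has C4 as its sole neighbour. C1 and O8 share no bond in the reactant; they stand three bonds apart along the chain through N5 and C4. In the step, C1-O8 forms and N5-C1 breaks; N5-C4 rises to a double bond and C4-O8 drops to a single bond. At the saddle point the reacting atoms C1, N5, C4 and O8 form a ring of four atoms. The product has O8 as a bridge between C1 and C4: C1 now bears O8 in place of N5, and N5, double-bonded to C4, has the amino group as its one other neighbour.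

One level throughout, B3LYP-D3(BJ)/def2-SVP, gas phase, geometries and harmonic frequencies included; in this class one molecule passes through the saddle point; each barrier is taken from the minimum at the reactant end of the path. The zero-point energy is the vibrational energy left at absolute zero; the saddle point's share less the starting point's is added to the electronic barrier. In electronic energy the barrier is 67.4 kcal/mol, with zero-point energy 64.3 kcal/mol: this step's correction comes to -3.1 kcal/mol. -2.5 kcal/mol is the median correction over 111 of the class's steps, and -2.8 kcal/mol to -1.6 kcal/mol holds four in five of them; the step told here lies under that range. To estimate a further step of this class, take 2.5 kcal/mol off its electronic barrier and expect to be within 0.9 kcal/mol, as for at least four in five counted steps. Tried on this step: 67.4 kcal/mol with 2.5 kcal/mol taken off comes to 64.9 kcal/mol; the calculation gives 64.3 kcal/mol: 0.6 kcal/mol off, inside the margin; the margin is the greater distance from the median to an end of the range, so a step past the end nearer the median may still fall inside it.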